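Bonds to make and break in `CC(C)(C)OC(=O)[C:2](=[CH2:8])[CH2:9][Se@@:7](C)=[O:5]>>CC(C)(C)OC(=O)[C:2]([CH2:8][O:5][Se:7]C)=[CH2:9]`: C8-O5 forms and C9-Se7 breaks. Reading the drawing: the reactant has a tert-butyl ester group on C2, C2 is double-bonded to the methylene carbon C8 and single-bonded to C9, and C9 carries Se7, which holds a methyl group and O5. In the product, O5 stands on C8 and bridges to Se7, which keeps its methyl group, and C2 now has its double bond to C9. So C2-C8 drops to a single bond, C2-C9 rises to a double bond and Se7-O5 drops to a single bond, in the same step. As drawn, from left to right, this step is a [2,3]-sigmatropic rearrangement of an allylic sulfoxide or selenoxide (the Mislow-Evans type).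

At the saddle point the reacting atoms C2, C8, O5, Se7 and C9 form a ring of five atoms. That saddle point and the minima on both sides were optimised at B3LYP-D3(BJ)/def2-SVP in the gas phase; every other level here is a single point on those structures. Open questions for later me: what does each other level do to the barrier, how high is the barrier at each level, and what becomes of the reaction energy?

Convention for these notes: unless something else is named, an energy here is an electronic energy at B3LYP-D3(BJ)/def2-SVP in the gas phase and a barrier is counted from the reactant at its lowest located minimum.

Shifts come first, one change at a time. Dispersion term to begin with, functional and basis set otherwise untouched. At B3LYP-D3(BJ)/def2-SVP, in electronic energy, the D3(BJ) dispersion term moves the barrier, counted from the reactant at its lowest located minimum, by 0.7 kcal/mol: the two values count as about the same. Now keep the functional with its dispersion term and swap the basis set. From B3LYP-D3(BJ)/def2-SVP to B3LYP-D3(BJ)/6-31G(d)//B3LYP-D3(BJ)/def2-SVP the barrier, counted from the reactant at its lowest located minimum, moves by 1.0 kcal/mol: the two values count as about the same; both barriers are in electronic energy in the gas phase. Then keep that basis set and change the functional. From B3LYP-D3(BJ)/def2-SVP to M06-2X/6-31G(d)//B3LYP-D3(BJ)/def2-SVP the barrier, counted from the reactant at its lowest located minimum, rises by 2.6 kcal/mol; both barriers are in electronic energy in the gas phase. Finally, a different functional and a different basis set at once. From B3LYP-D3(BJ)/def2-SVP to PBE0-D3(BJ)/def2-TZVP//B3LYP-D3(BJ)/def2-SVP the barrier, counted from the reactant at its lowest located minimum, rises by 2.1 kcal/mol; both barriers are in electronic energy in the gas phase.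

Now the barriers themselves, in the same order of levels, with the level of the optimisation at the head. The barrier in electronic energy above the reactant at its lowest located minimum in the gas phase, always with the saddle point and the minima on both sides as optimised at B3LYP-D3(BJ)/def2-SVP, comes to 8.0 kcal/mol at B3LYP-D3(BJ)/def2-SVP, 7.3 kcal/mol at B3LYP/def2-SVP, 7.0 kcal/mol at B3LYP-D3(BJ)/6-31G(d), 10.6 kcal/mol at M06-2X/6-31G(d) and 10.1 kcal/mol at PBE0-D3(BJ)/def2-TZVP.

Next the reaction energies, product against reactant, in that order again. Starting from the level of the optimisation, the step has a reaction energy that comes to -15.6 kcal/mol in electronic energy between the reactant and the product, each at its lowest located minimum at B3LYP-D3(BJ)/def2-SVP in the gas phase. Taking the dispersion term away leaves a reaction energy that comes to -17.2 kcal/mol in electronic energy between the reactant and the product, each at its lowest located minimum at B3LYP/def2-SVP//B3LYP-D3(BJ)/def2-SVP in the gas phase. The swap of basis set brings a reaction energy that comes to -16.1 kcal/mol in electronic energy between the reactant and the product, each at its lowest located minimum at B3LYP-D3(BJ)/6-31G(d)//B3LYP-D3(BJ)/def2-SVP in the gas phase. The change of functional on that basis set brings a reaction energy that comes to -20.6 kcal/mol in electronic energy between the reactant and the product, each at its lowest located minimum at M06-2X/6-31G(d)//B3LYP-D3(BJ)/def2-SVP in the gas phase. The final level in the row has a reaction energy that comes to -9.9 kcal/mol in electronic energy between the reactant and the product, each at its lowest located minimum at PBE0-D3(BJ)/def2-TZVP//B3LYP-D3(BJ)/def2-SVP in the gas phase.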